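What has to be known before anyone speaks of a barrier? Begin with the drawing: `C/[CH:6]=[CH:5]/[CH:4]=[CH:8]/Cl.Fc1ccccc1C[CH:1]=[O:3]>>C[C@@H:6]1[CH:5]=[CH:4][C@H:8](Cl)[C@H:1](Cc2ccccc2F)[O:3]1`. The chlorine atom stands on C8 and the methyl group on C6, the two ends of the chain of four carbons that react; C4 and C5 between them carry only hydrogen. C1 is the aldehyde carbon, bonded to O3, to one hydrogen and to a methylene group. That methylene group leads to a benzene ring with a fluorine atom on the ring carbon beside the attachment point.

As drawn, from left to right, this step is a hetero-Diels-Alder reaction of a diene with a heterodienophile.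

Which bonds must change? C8-C1 forms and C6-O3 forms. C8-C4 drops to a single bond, C5-C6 drops to a single bond and C1-O3 drops to a single bond, while C4-C5 rises to a double bond. The product ring holds six atoms, O3, C1, C8, C4, C5 and C6, and C6, C8 and C1 are drawn as defined stereocentres.

That settles the connectivity and says nothing about energy. How high is the climb to the saddle point? A careful reader asks at once what a number of that kind is counted in, and from where. The convention comes ahead of the value: unless the sentence names something else, read every energy as electronic energy at ωB97M-V/def2-TZVP on geometries from B3LYP-D3(BJ)/def2-SVP in the gas phase and every barrier as measured from the separated molecules. On that footing the calculation finds a 21.8 kcal/mol barrier at ωB97M-V/def2-TZVP//B3LYP-D3(BJ)/def2-SVP in the gas phase, in electronic energy, above the separated molecules.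

Does that value belong to the saddle point alone, or also to the method that computed it? Keep the geometries and change only the energy method. With the saddle point and the minima on both sides kept as optimised at B3LYP-D3(BJ)/def2-SVP, the barrier in electronic energy above the separated molecules in the gas phase comes to 15.6 kcal/mol at B3LYP-D3(BJ)/def2-SVP, 18.7 kcal/mol at M06-2X/6-31G(d), 14.2 kcal/mol at PBE0-D3(BJ)/def2-SVP, 24.4 kcal/mol at ωB97X-D/def2-TZVP and 21.8 kcal/mol at ωB97M-V/def2-TZVP. How far does each method stand from the one that supplied the geometries? Take them in turn. Set against B3LYP-D3(BJ)/def2-SVP, M06-2X/6-31G(d)//B3LYP-D3(BJ)/def2-SVP raises the barrier, counted from the separated molecules, by 3.1 kcal/mol; both barriers are in electronic energy in the gas phase. Next, set against B3LYP-D3(BJ)/def2-SVP, PBE0-D3(BJ)/def2-SVP//B3LYP-D3(BJ)/def2-SVP lowers the barrier, counted from the separated molecules, by 1.4 kcal/mol; both barriers are in electronic energy in the gas phase. Finally, set against B3LYP-D3(BJ)/def2-SVP, ωB97X-D/def2-TZVP//B3LYP-D3(BJ)/def2-SVP raises the barrier, counted from the separated molecules, by 8.8 kcal/mol; both barriers are in electronic energy in the gas phase.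

Where does the step lead once the saddle point is passed? The step has a reaction energy of -17.2 kcal/mol at B3LYP-D3(BJ)/def2-SVP in the gas phase, in electronic energy, between the minima at the two ends of the path. It also has a reaction energy of -20.5 kcal/mol at ωB97M-V/def2-TZVP//B3LYP-D3(BJ)/def2-SVP in the gas phase, in electronic energy, between the minima at the two ends of the path.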